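In `N[C:8](O)=[O:4].[H]/N=[C:3](\C)[CH:2]=C>>[H]/N=[C:3](/C)[O:4][C:8](N)(O)[CH:2]=C`, C2-C8 forms, C3-O4 forms and C3-C2 breaks. The bonds that change in this step: a carbon-carbon bond forms, a carbon-oxygen bond forms, a carbon-carbon bond breaks and a carbon-oxygen double bond becomes a single bond; the members of its class, steps that start from two molecules, drawn from a public data set and recomputed here, share this pattern. Membership goes by the changing bonds and by which of them share an atom, not by what else the molecules bear; the largest member has 10 non-hydrogen atoms.

One partner is carbamic acid: its C8 carries an amino group and a hydroxyl group, and O4 is the oxygen double-bonded to C8. The other partner is a small open-chain imine. Its C3 carries a methyl group, C2, and a double bond to a nitrogen that bears one hydrogen. C2 is the inner carbon of a vinyl group, with one hydrogen of its own and a double bond to a terminal methylene. The vinyl group changes owner in this step: C3-C2 breaks, and the new bond C2-C8 ties C2 to the acid carbon. The new bond C3-O4 ties the acid's carbonyl oxygen to the imine carbon, and C8-O4 drops to a single bond. At the saddle point the reacting atoms C2, C3, O4 and C8 form a ring of four atoms. The two partners end up as one open-chain molecule with O4 as the bridge between C3 and C8. C3 now bears the methyl group, the imine nitrogen and O4, while C8 has four single bonds, to the amino group, the hydroxyl group, O4 and the vinyl group.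

On geometries from B3LYP-D3(BJ)/def2-SVP throughout: electronic energies in the gas phase, with barriers from the separated molecules. Between B3LYP/def2-SVP and B3LYP-D3(BJ)/def2-SVP this step's barrier moves by -6.7 kcal/mol: from 92.7 kcal/mol to 86.0 kcal/mol. The class's own record, 73 steps computed alike: a median move of -5.4 kcal/mol, eight of ten from -7.3 kcal/mol to -4.3 kcal/mol: this step lies inside that span. What carries over to a next step computed alike is the barrier at B3LYP/def2-SVP plus the class's median, with an allowance of 1.9 kcal/mol, as an estimate of the barrier at B3LYP-D3(BJ)/def2-SVP: the sum lay that near in eight of ten or more of the steps counted. This step's own barriers, 92.7 kcal/mol at B3LYP/def2-SVP and 86.0 kcal/mol at B3LYP-D3(BJ)/def2-SVP, differ by 6.7 kcal/mol; once the median is added the distance is 1.3 kcal/mol (the sum: 87.3 kcal/mol): within the allowance. The 73 steps counted include this step.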